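The reactant end of the path holds two molecules, and the reaction as drawn runs `[CH:6]#[N+:4][NH-:1].Fc1cc(F)cc([C:2]#[CH:7])c1>>Fc1cc(F)cc(-[c:2]2[cH:6][n:4][nH:1][cH:7]2)c1`. As drawn, from left to right, this step is a 1,3-dipolar cycloaddition of a nitrile imine to an alkyne. The nitrile imine is a chain of three heavy atoms: C6 carries one hydrogen and is triply bonded to N4, which bears the formal positive charge, and N4 is singly bonded to N1, which carries one hydrogen and the formal negative charge. The alkyne has a triple bond between C2 and C7; C7 carries one hydrogen, and C2 carries a phenyl ring with fluorine atoms at both positions meta to that link. The drawing fixes which atoms must meet. Two bonds form, C6-C2 and N1-C7. The product holds a five-membered ring with two neighbouring nitrogen atoms. Its members, in sequence around the ring, are C2, C6, N4, N1 and C7. C2 has C6 and C7 as neighbours in that ring and keeps the fluorinated phenyl ring, and N1 keeps its hydrogen. C6-N4 and C2-C7, both drawn triple in the reactants, are ring bonds in the product.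

Energies and bond orders now enter. What follows is electronic energy at B3LYP-D3(BJ)/def2-SVP in the gas phase, with each barrier counted from the complex of the two partners, wherever nothing else is named. The bond orders are of Wiberg's kind, in the IAO basis. The atoms to watch are C6 and C2, and N1 and C7. How far apart do these pairs stand near the start of the stretch, and at what energy? 2% into the stretch of the path in which the bonds change, the electronic energy at B3LYP-D3(BJ)/def2-SVP in the gas phase stands at 7.9 kcal/mol above the complex of the two partners; C6-C2 is 2.62 Å long (bond order 0.07), N1-C7 is 2.56 Å long (0.08). Where along the stretch does the transition state lie? The transition state lies at 23% of the stretch of the path in which the bonds change. Is this transition state early or late? Early or late is judged here by the bond orders: on average the two forming bonds have come 17% of their way at the transition state (early under 40%, late over 60%), which makes it early; the place on the way, in per cent of the stretch, is a second measure. How high is the barrier? The calculation finds a barrier of 11.0 kcal/mol at B3LYP-D3(BJ)/def2-SVP in the gas phase, in electronic energy, above the complex of the two partners. Beside it stands a barrier of 12.4 kcal/mol at ωB97M-V/def2-TZVP//B3LYP-D3(BJ)/def2-SVP in the gas phase, in electronic energy, above the complex of the two partners. The path has a single stage.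

The bonds to look at next are C6-C2 and N1-C7 once more. What lengths and bond orders have they reached toward the close of the stretch? 96% into the stretch of the path in which the bonds change, the electronic energy at B3LYP-D3(BJ)/def2-SVP in the gas phase stands at 87.0 kcal/mol below the complex of the two partners; C6-C2 is 1.49 Å long (bond order 1.20), N1-C7 is 1.48 Å long (1.17). The path goes on beyond the point at 96% of that stretch: the energy there is still 18.8 kcal/mol above the minimum at the product end of the path. The step as a whole has a -105.8 kcal/mol reaction energy at B3LYP-D3(BJ)/def2-SVP in the gas phase, in electronic energy, between the minima at the two ends of the path.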